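The rings of `c1cc[c:8]([c:10](-[c:9]2[cH:1]n(C)c[c:5]2[C@H:6](c2ccc(cc2Cl)Cl)n2ccnc2)[cH:7]1)[Cl:4]`, compound P, are a five-membered ring that holds one nitrogen bearing a methyl group and a benzene ring, and the single bond C10-C9 joins them. In `[c:12]1([CH:15](C)[CH3:19])[n:17]([c:16]2c(c(n1)=O)cccc2)-[c:11]1[cH:14]ccc[c:18]1Cl`, compound Q, a benzene ring is attached through N17-C11 to the nitrogen of a six-membered ring, and that ring is fused to a further benzene ring. The six-membered ring also holds a second nitrogen and a carbonyl group. Each shows the passage of two linked aromatic rings through a common plane. Both moving parts carry a benzene ring with a chlorine on one flank and a hydrogen on the other. They differ in the partner ring and in the atoms of the axis: carbon to carbon into a five-membered ring for compound P, carbon to nitrogen into a fused six-membered ring for compound Q. Structures and energies are those of a neural network potential named OrbMol v2.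

In compound P, C9 lies between C5 and C1 on the five-membered ring, and C1 is bonded to the ring nitrogen. The carbon attached to C5 carries the hydrogen H6, a benzene ring with two chlorines and an imidazole ring. Of the four atoms beside the axis of compound P, C7 bears a hydrogen, C8 bears a chlorine, C1 bears a hydrogen and C5 bears a branched alkyl carbon. Going through the plane brings C8 of compound P past C1 and C7 past C5. The twist about C10-C9 of compound P goes from about 60° in the first minimum to 3° at the saddle and to about 65° in the second minimum. The dihedral angle C8-C10-C9-C5 of compound P is -176° in the transition state. At the transition state, where C8 of compound P meets C1, Cl4···H1 is down to 2.40 Å. At the saddle point, where C7 of compound P meets C5, H7···H6 is down to 1.94 Å. In the first minimum the angle C7-C10-C9 of compound P is 119°, at the saddle point 120°, in the second minimum 120°. C10-C9 of compound P stays at 1.48 Å throughout. Barriers start from the starting minimum, as gas-phase electronic energy. The turn in this structure costs a 7.3 kcal/mol barrier for compound P. One starting conformer of each molecule was followed. End minus start of compound P is 0.2 kcal/mol, too little to call one the lower. The potential was trained to match ωB97M-V in def2-TZVPD.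

In compound Q, C12 lies between N17 and the second ring nitrogen, and C15 on C12 carries two methyl groups. Around N17-C11 of compound Q, C18 bears a chlorine, C14 bears a hydrogen, C12 bears a branched alkyl carbon and C16 belongs to a fused ring. At the saddle point C12 of compound Q faces C14 and C16 faces C18. The angle between the two ring planes of compound Q is about 85° in the first minimum, 16° in the transition structure and about 85° in the second minimum. The group joined through C15-C12 of compound Q turns as well. At the transition state, where C12 of compound Q meets C14, H19···H14 is down to 1.94 Å. Reaching that arrangement takes a climb of 26.5 kcal/mol to the saddle point for compound Q. Each molecule has one located transition state here, and more may exist. The end of compound Q lies at 0.0 kcal/mol against the start, which counts as level. From compound P to compound Q the barrier goes up by 19.2 kcal/mol. Compound P also carries a benzene ring with two chlorines and an imidazole ring on the carbon attached to C5, and compound Q carries a carbonyl group in its six-membered ring. These are different molecules, so a gap in barrier need not come from the axis alone.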